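Before any energy is quoted, what has to happen to the atoms? In `C[C:5](CN[N:9]=[CH2:2])=[CH2:3]` the hydrogen H2 sits on the terminal carbon C2, which is doubly bonded to N9. At the other end of the chain, C5 carries a methyl group and is doubly bonded to the methylene carbon C3. To reach `[H]/[C-:2]=[N+:9]1\NC[C:5]1(C)[CH3:3]`, C2-H2 breaks and C3-H2 forms. That turns C3 into a methyl group. C5-N9 forms as well, and a four-membered ring closes, made of N9, its neighbouring nitrogen, the methylene carbon and C5. C5-C3 drops to a single bond. As drawn, the product has a positive formal charge on N9 and a negative one on C2, where the starting molecule has no formal charge at all.

So much can be read from the structures. What has to be fixed before a barrier means anything? For what comes next, the level is B3LYP-D3(BJ)/def2-SVP in the gas phase and the energies are given in electronic energy, unless something else is named; a barrier is counted from the minimum at the reactant end of the path. The saddle point and the minima on both sides were optimised there, and every other level is a single point on those structures.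

Two things are then open. How far does the barrier of this step depend on the level that is named with it? And how high is it at each of them?

The shifts come before the heights. Take away the dispersion correction and keep everything else: in electronic energy in the gas phase, the change from B3LYP-D3(BJ)/def2-SVP to B3LYP/def2-SVP//B3LYP-D3(BJ)/def2-SVP moves the barrier, counted from the minimum at the reactant end of the path, by 0.6 kcal/mol, which counts as about the same. The next level to ask about differs from the geometry's own in functional and in basis set: in electronic energy in the gas phase, the change from B3LYP-D3(BJ)/def2-SVP to ωB97M-V/def2-TZVP//B3LYP-D3(BJ)/def2-SVP moves the barrier, counted from the minimum at the reactant end of the path, by 0.3 kcal/mol, which counts as about the same.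

What are the heights themselves, level by level in the same order? The calculation answers for this one saddle point: with the saddle point and the minima on both sides kept as optimised at B3LYP-D3(BJ)/def2-SVP, the barrier in electronic energy above the minimum at the reactant end of the path in the gas phase comes to 79.7 kcal/mol at B3LYP-D3(BJ)/def2-SVP, 80.3 kcal/mol at B3LYP/def2-SVP and 79.3 kcal/mol at ωB97M-V/def2-TZVP.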